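`[CH2:3]([O:10]CC1(F)CCN(c2cc3c(cc2)c(C(O)=O)cn3C)CC1)[c:1]1c(C2CC2)o[n:7][c:2]1-[c:9]1[c:4](ccc[cH:6]1)[Cl:11]`
`O(C)c1c(cc([CH2:16][n:15]2c3ccc(C)cc3[n:12][c:17]2-[c:18]2[cH:13]ccc[c:19]2Cl)cc1OC)OC`

The part that moves in both structures is the single bond joining two aromatic rings: C2-C9 in `[CH2:3]([O:10]CC1(F)CCN(c2cc3c(cc2)c(C(O)=O)cn3C)CC1)[c:1]1c(C2CC2)o[n:7][c:2]1-[c:9]1[c:4](ccc[cH:6]1)[Cl:11]`, molecule A, and C17-C18 in `O(C)c1c(cc([CH2:16][n:15]2c3ccc(C)cc3[n:12][c:17]2-[c:18]2[cH:13]ccc[c:19]2Cl)cc1OC)OC`, molecule B. Each shows the passage of two joined aromatic rings through one plane. In molecule A that bond links a five-membered isoxazole ring to a benzene ring, and the isoxazole also holds a cyclopropyl group on the carbon beside its ring oxygen; in molecule B the bond links the five-membered ring of a benzimidazole to a benzene ring. Energies and structures stem from OrbMol v2 (a neural network potential). Around C2-C9 of molecule A, C4 bears a chlorine, C6 bears a hydrogen, C1 bears a methylene carbon and N7 is bare. Next to the axis of molecule B, N12 is bare, N15 bears a methylene carbon, C13 bears a hydrogen and C19 bears a chlorine. Both axes carry the same kinds of neighbour, and in both the chlorine-bearing carbon and the bare nitrogen belong to opposite rings. The difference at the axis lies in the anchor of the methylene carbon: in molecule A it hangs on ring carbon C1 and carries oxygen O10, whereas in molecule B it hangs on ring nitrogen N15 and carries a trimethoxyphenyl ring. In the flat form of molecule A C1 lines up with C6, and N7 with C4, and in the flat form of molecule B N15 lines up with C13, and N12 with C19. In both, then, the bare nitrogen travels past the chlorine-bearing carbon, and the ring atom with the methylene carbon travels past the hydrogen-bearing one. Each molecule has one located saddle point here, and more may exist. The twist of one ring against the other of molecule A moves from about 45° through 6° at the top of the barrier to about 70°. At the top of the barrier, where C1 of molecule A meets C6, H3···H6 is down to 2.02 Å, and where N7 of molecule A passes C4, N7···Cl11 closes to 2.86 Å at the top of the barrier. At the top of the barrier the torsion C1-C2-C9-C4 of molecule A comes to -174°, and C2-C9 of molecule A stays at 1.48 Å throughout. The group joined through C3-C1 of molecule A turns as well: the torsion angle O10-C3-C1-C2 of molecule A measures 62° at the top of the barrier. That group runs from C3 through O10 to a fluorine-bearing piperidine ring and on to an indole with a carboxylic acid. In the starting form the twist of one ring against the other of molecule B is about 65°, at the top of the barrier 0°, in the final form about 65°. On the edge where N15 of molecule B faces C13, the closest contact at the top of the barrier is H16···H13 at 1.88 Å. In molecule B the partner of H13 is H16 on the methylene carbon, the counterpart of H3 in molecule A. The zero is the first minimum, in gas-phase electronic energy. The computation returns a 4.1 kcal/mol barrier for molecule A and a climb of 11.9 kcal/mol to the saddle point for molecule B. One starting conformer of each molecule was followed. The end of molecule A lies at 0.1 kcal/mol against the start, which counts as level, and the step of molecule B ends 1.4 kcal/mol above its start. The potential stands in for ωB97M-V with def2-TZVPD. Molecule A alone holds a cyclopropyl group, a fluorine-bearing piperidine ring and a carboxylic acid, and molecule B alone holds methoxy groups. These molecules differ in more than the groups next to the axis. With the neighbours at the axis alike in kind, the two values can be set side by side. Molecule B has the higher barrier, 7.8 kcal/mol above that of molecule A.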